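What happens to the bonds in the step `C1C[C:5](=[O+:9][O-:1])C1.CC(C)(CC#N)[SH:6]>>CC(C)(CC#N)[S:6][C:5]1([O:9][OH:1])CCC1`, and how high is its barrier?

Bonds C5-S6 and O1-H6 have to form, and S6-H6 has to break. As drawn, from left to right, this step is an addition of the S-H bond of a single thiol molecule across a carbonyl oxide, computed in the gas phase. Partner A is `[O-:1][O+:9]=[C:5]1CCC1`, which bears O1, C5 and O9, and partner B is `CC(C)([SH:6])CC#N`, which bears H6 and S6.

Partner A has a four-membered carbon ring. C5 is the ring atom doubly bonded to O9, which bears a formal positive charge, and O1, the terminal oxygen, bears a formal negative charge. In the product C5-O9 drops to a single bond, and C5 holds both S6 and O9. In partner B, S6 is bonded to a carbon that also bears two methyl groups and a methylene group carrying the cyano group. H6 therefore moves from S6 to O1, and S6 joins C5.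

Do the two bonds to H6 change in step with each other? How long are the three bonds at the saddle point, and where does it lie between the two ends of the path?

The optimised structure shows lengths of 2.82 Å for C5-S6 and 1.40 Å for O1-H6 and 1.51 Å for S6-H6 at the transition state. For how far each has come, bond orders are Wiberg bond orders in the IAO basis and charges are IAO charges, at B3LYP-D3(BJ)/def2-SVP. Then C5-S6 has made 19% of its change in bond order at the transition state, O1-H6 has made 29% of its change in bond order, and S6-H6 has made 27% of its change in bond order. The three forming and breaking bonds have made 25% of their change in bond order on average, and this is an early transition state. As for the hydrogen, along the path O1-H6 and S6-H6 change together, and O1-H6 and S6-H6 are about equally far along at the transition state. Along the path the bonds change in one stage.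

Which bonds stretch in the motion that crosses the saddle point? The structure has a single imaginary frequency of 512i cm-1. In that mode, O1-H6 makes up 64% of the stretching of the three forming and breaking bonds in the imaginary mode, S6-H6 makes up 34% of the stretching of the three forming and breaking bonds in the imaginary mode, and C5-S6 makes up 2% of the stretching of the three forming and breaking bonds in the imaginary mode.

Which partner gives up charge on the way to this structure? In the calculation, partner A has given up 0.08 e of charge at the transition state, and partner B has taken up 0.08 e of charge at the transition state.

What does it cost to bend each partner into shape? To put energies on the step, here the level is ωB97M-V/def2-TZVP//B3LYP-D3(BJ)/def2-SVP in the gas phase, energies are told in electronic energy and a barrier is measured from the separated molecules, save where something else is named. The electronic distortion energy of partner A at B3LYP-D3(BJ)/def2-SVP in the gas phase, 5.1 kcal/mol, is smaller than that of partner B, 9.0 kcal/mol. Against that cost stands an electronic interaction energy of -28.6 kcal/mol between the two distorted partners at the transition state at B3LYP-D3(BJ)/def2-SVP in the gas phase.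

How high is the barrier? The calculation gives a barrier of -8.2 kcal/mol in electronic energy above the separated molecules at ωB97M-V/def2-TZVP//B3LYP-D3(BJ)/def2-SVP in the gas phase. Beside it stands a barrier of 5.9 kcal/mol in electronic energy above the complex of the two partners at ωB97M-V/def2-TZVP//B3LYP-D3(BJ)/def2-SVP in the gas phase. Counted from the separated molecules this barrier is negative: the two first bind to a complex 14.1 kcal/mol below them, and the saddle point still lies below where they started.

Where does the step end? It closes with a reaction energy of -47.9 kcal/mol in electronic energy between the separate, relaxed molecules of the two sides at ωB97M-V/def2-TZVP//B3LYP-D3(BJ)/def2-SVP in the gas phase.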